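Let us take this case from the top, and you may check each thought against the drawing as we go. The forecaster thought at once of an intramolecular hydrogen shift. The forecaster reasoned that a hydrogen handed directly between two atoms that are not bonded to each other should be poorly bonded to both partners at the saddle point. It reasoned that nothing in the molecule could relay the hydrogen, and that the angles at both partners would have to bend strongly. The barrier was therefore expected to be of the size that the forecaster associated with uncatalysed shifts between non-adjacent atoms.

What do the drawings themselves tell you? The reactant is `O[c:7]1[n:8][c:5]([NH2:1])[nH][cH:6]1`, a five-membered ring with an amino group on C5 and a hydroxy group on C7. The product is `O[C+:7]1[N-:8][C+:5]([NH-:1])N[CH2:6]1`. Set the two side by side: N1-H1 breaks and C6-H1 forms. C6 carries one hydrogen in the reactant and two in the product. The reacting atoms form a ring of five atoms at the transition state.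

Where would the saddle point sit between the two sides? The forecaster argued that the amino and hydroxy groups should stabilise the reactant ring, and that the product would give this stabilisation up. The forecaster concluded that the product should lie above the reactant, and that the transition state would therefore be late. It expected the forming bond to carbon to be stretched but clearly established. The breaking bond to nitrogen was expected to be somewhat shorter than that one, because the forecaster judged such a bond to be intrinsically the shorter kind.

Now for what stands behind the numbers.

The data set of Grambow, Pattanaik and Green gives the saddle point and the energies at B97-D3/def2-mSVP: electronic energies in the gas phase, each side as the set optimised it. Ours, at B3LYP-D3(BJ)/def2-SVP on the set's geometries, are the bond orders (Wiberg, IAO basis), the IAO charges and any energy named at that level. The set checked that the motion of the imaginary mode fits the bonds that change, and it reports no path followed down from the saddle point.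

Begin with the geometry. How long are the two bonds to H1 at either side? The calculation gives N1-H1 measuring 1.02 Å in the reactant and C6-H1 measuring 1.11 Å in the product. At the saddle point the calculation gives 1.73 Å for C6-H1 and 1.51 Å for N1-H1 at the transition state. The bond orders there show C6-H1 with a bond order of 0.44 and N1-H1 with a bond order of 0.43. On how far each has come: C6-H1 has made 47% of its change in bond order, and N1-H1 has made 54% of its change in bond order. On both: on average the two forming and breaking bonds stand at 50% of their change in bond order.

What about the ring skeleton? The calculation gives N1-C5 with a bond order of 1.46 and C5-N8 with a bond order of 1.18. On the other flank of N8 it gives N8-C7 with a bond order of 1.53 and C7-C6 with a bond order of 1.16.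

And the charge on the hydrogen? The calculation gives 0.25 e on H1 in the reactant and 0.09 e on H1 at the transition state.

How high is the climb? The calculation gives an 81.0 kcal/mol barrier above the reactant. For the two sides against each other it gives a -1.3 kcal/mol reaction energy. For the way back it gives an 82.3 kcal/mol reverse barrier above the product.

Now go through the forecast item by item with me. On the height of the climb: the blind forecast of 68.0 kcal/mol for the barrier came out 13.0 kcal/mol too low. On the position of the saddle point: the blind forecast that the transition state would be late does not hold: the transition state is central. On the bond to carbon: the blind forecast of 1.48 Å for C6-H1 at the transition state came out 0.25 Å too short. On the bond to nitrogen: the forecast of 1.35 Å for N1-H1 came out 0.16 Å too short.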